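What is the barrier of the step `[H]/N=C/[C:5](N)([C-:6]=[NH2+:7])[C:3](C)=O>>[H]/N=C/[C:5](N)=[C:6](\[C:3](C)=O)[NH2:7]` in two kinds of calculation, and what should I allow for on a next step of its class?

Start with the bonds: C6-C3 has to be made and C3-C5 has to be broken, and the acetyl group, attached through its carbonyl carbon C3, passes from C5 to C6. A class here gathers steps in which the same bonds change; in this step a carbon-carbon bond forms, a carbon-carbon bond breaks, a carbon-carbon single bond becomes a double bond and a carbon-nitrogen double bond becomes a single bond; its fellow members are steps that start from one molecule, from a public data set, recomputed here. For the class it counts which bonds change and which of them share an atom, nothing else in the molecule; no member has more than 10 non-hydrogen atoms. The reactant is an open chain built around C5, a saturated carbon with four neighbours: an amino group, an iminomethyl group, the carbonyl carbon C3 and C6. C6 has two neighbours, C5 and N7, and carries a formal negative charge. N7 carries the formal positive charge, bears two hydrogens and is joined to C6 by a double bond. C3 bears a methyl group and the carbonyl oxygen. The product is a neutral open chain with both formal charges gone. C6-N7 drops to a single bond, which leaves N7 as an amino group, and C6-C5 rises to a double bond. C5 now bears the amino group and the iminomethyl group on that new double bond, and C6 bears the acetyl group and the N7 amino group. At the saddle point C3, C5 and C6 form a ring of three atoms, and N7 lies outside it.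

Gas phase, electronic energies, barriers from the minimum at the reactant end of the path; the geometries come from B3LYP-D3(BJ)/def2-SVP. From M06-2X/def2-TZVP to ωB97M-V/def2-TZVP this step's barrier goes from 17.0 kcal/mol to 19.1 kcal/mol: by +2.1 kcal/mol. The class's own record, 137 steps computed alike: a median move of +2.1 kcal/mol, eight of ten from +1.2 kcal/mol to +2.8 kcal/mol: this step lies inside that span. In eight of ten or more of these steps the class's median, added to the barrier at M06-2X/def2-TZVP, gave the barrier at ωB97M-V/def2-TZVP to within 0.9 kcal/mol: on a next step of the class computed alike allow for that much. With nothing added this step's barriers at M06-2X/def2-TZVP and at ωB97M-V/def2-TZVP lie 2.1 kcal/mol apart; adding the median gives 19.1 kcal/mol and leaves 0.0 kcal/mol: within the allowance. This step belongs to the 137 steps counted.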